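In `[F:1][C:8][F:3].Fc1ccccc1[C:4]#[C:2]C(F)(F)F>>Fc1ccccc1[C:4]1=[C:2](C(F)(F)F)[C@:8]1([F:1])[F:3]` the bonds to be made are C8-C4 and C8-C2, and none is drawn as breaking. The left side holds two molecules. `[F:1][C:8][F:3]` is difluorocarbene: C8 bears F1 and F3 and nothing else, which gives it two bonds in all. `Fc1ccccc1[C:4]#[C:2]C(F)(F)F` is an internal alkyne, with C4 and C2 as its triply bonded carbons. The right side holds one molecule, `Fc1ccccc1[C:4]1=[C:2](C(F)(F)F)[C:8]1([F:1])[F:3]`, in which C8, C4 and C2 make up a three-membered ring. The step drawn here, read from left to right, is an addition of a singlet carbene to an alkyne (a cyclopropene forms).

Read across the arrow, the step joins one carbon of the first molecule to two carbons of the second, and every atom of both molecules appears in the product. In the alkyne, C4 carries a benzene ring, and that ring has a fluorine on the carbon next to the one joined to C4, the ortho position. C2 carries a trifluoromethyl group. The two ends of the triple bond therefore bear different groups, so C8-C4 and C8-C2 are two distinct bonds. None of the three reacting atoms carries a hydrogen.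

Counting at each reacting atom, C8 goes from two bonds to four, with C4 and C2 as new neighbours beside F1 and F3. F1-C8 and C8-F3 are drawn single on both sides of the arrow. C4-C2 is drawn triple in the alkyne and double in the product, where it forms the third side of the ring. Each substituent stays on its atom through the step: the fluorines on C8, the fluorinated benzene ring on C4 and the trifluoromethyl group on C2. In the product, C4 and C2 are thus the two doubly bonded ring carbons, and C8 is the ring carbon with four single bonds. Fluorine appears in three places around the reacting atoms: directly on C8, in the group on C2, and on the ring attached to C4.

A bond's progress is the share made of its change in Wiberg bond order from end to end of the path; the energies, electronic, in the gas phase, at B3LYP-D3(BJ)/def2-SVP, count from the complex of the two partners. The step has a barrier of 10.4 kcal/mol and a reaction energy of -53.6 kcal/mol. At the saddle point C8-C4 measures 1.99 Å (bond order 0.39) and C8-C2 measures 2.55 Å (bond order 0.30). The 207 steps of its class, computed alike, have a median of 27% for how far the two forming bonds have come at the saddle point, and eight of ten lie between 20% and 36%; here it is 34% on the mean: this step lies inside that span. Of these steps the half with a reaction energy of -55.8 kcal/mol or under has its saddle points at a median of 25%, the other half at 32%: in this class the bonds have come less far at the saddle points of the more downhill steps; this step is of the less downhill half. Its class beside two others computed alike, in the order of their median reaction energies; each gives that median and the median of how far the bonds have come at the saddle points: this step's own class, 207 steps: -55.8 kcal/mol, 27%; 2,211 steps of the kind a Claisen-type [3,3]-sigmatropic rearrangement of an allyl vinyl or allyl aryl ether, sulfide or amine: -16.3 kcal/mol, 44%; 184 steps of the kind a [1,5]-sigmatropic shift of an acyl group around a cyclopentadiene ring: -2.7 kcal/mol, 49%. Within 9 points of the median of this step's class: there lie eight of ten or more of its steps, and so much a next step of the class has to allow for; less far the more downhill that next step is.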